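The forecaster could see the two structures, the bonds that change, the level of theory and the medium. It could see no number of the calculation: no energy, no length, no bond order. The step in front of it is `[CH2:9]=[N+:5]=[N-:4].C[Si](C)(C)C[C:2]#[CH:1]>>C[Si](C)(C)C[C:2]1=[CH:1][CH2:9][N:5]=[N:4]1`.

The step drawn here, read from left to right, is a 1,3-dipolar cycloaddition of a diazo compound to an alkyne.

Partner A is `[CH2:9]=[N+:5]=[N-:4]`, which bears N4, N5 and C9, and partner B is `[CH:1]#[C:2]C[Si](C)(C)C`, which bears C1 and C2.

What does the drawing say? C9 of partner A joins the terminal alkyne carbon C1, and N4 closes onto C2, the carbon that bears the trimethylsilylmethyl group. The new ring holds five atoms: C1, C2, N4, N5 and C9. C9-N5 drops to a single bond, and C1-C2, a triple bond on the left, stands as a double bond in the ring.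

How high should the barrier be? The forecaster reasoned that partner B was an unactivated alkyne. The forecaster judged the group on C2 a weak donor that would do nothing to help the attack. The barrier should be one typical of a diazo compound and an unactivated alkyne, and it should stand above those of activated acceptors.

What should the forming bonds look like at the transition state? The forecaster thought that the carbon end of partner A carried the larger coefficient of the highest occupied orbital. The forecaster reasoned that this end would lead the attack. C9-C1 should therefore be the tighter of the two forming bonds, and N4-C2 should be the more stretched. The forecaster concluded that both bonds would still be far from their final lengths. The alkyne should have only begun to bend, and partner A should keep much of its linear character. The forecaster reasoned that the transition state would be early, and that a strongly exothermic ring formation would go with it.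

Does anything stand between the separated molecules and the ring? The path runs in one stage, and its saddle point carries a single imaginary frequency of 488i cm-1.

How high is the climb? What follows is electronic energy at ωB97M-V/def2-TZVP on geometries from B3LYP-D3(BJ)/def2-SVP in the gas phase wherever nothing else is named, with each barrier counted from the separated molecules. For the whole step, the calculation gives a -56.8 kcal/mol reaction energy in electronic energy between the separate, relaxed molecules of the two sides at ωB97M-V/def2-TZVP//B3LYP-D3(BJ)/def2-SVP in the gas phase. The climb to the saddle point comes out as a 17.1 kcal/mol barrier in electronic energy above the separated molecules at ωB97M-V/def2-TZVP//B3LYP-D3(BJ)/def2-SVP in the gas phase. The blind forecast of 15.5 kcal/mol for the barrier in electronic energy above the separated molecules at ωB97M-V/def2-TZVP//B3LYP-D3(BJ)/def2-SVP in the gas phase was 1.6 kcal/mol too low, which counts as a hit.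

Now the distance C9-C1. The optimised structure has C9-C1 at 2.23 Å at the transition state, against C9-C1 at 1.49 Å at the product end of the path. The blind forecast of 2.22 Å for C9-C1 at the transition state was 0.01 Å too short, which counts as a hit.

The question is the same for N4-C2. The calculation finds N4-C2 at 2.39 Å, against N4-C2 at 1.44 Å at the product end of the path. The blind forecast of 2.52 Å for N4-C2 at the transition state was 0.13 Å too long, which counts as a hit.

What motion carries the system across the saddle point? Of the stretching of the two forming bonds in the imaginary mode, C9-C1 makes up 67%, and of the stretching of the two forming bonds in the imaginary mode, N4-C2 makes up 33%.

Which pair of frontier orbitals stands closer? The gap from the HOMO of partner B to the LUMO of partner A at B3LYP-D3(BJ)/def2-SVP, 5.4 eV, is smaller than the gap from the HOMO of partner A to the LUMO of partner B at B3LYP-D3(BJ)/def2-SVP, 7.2 eV.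

How far has charge moved at the saddle point? By bond order is meant the Wiberg bond order in the IAO basis, by charge the IAO charge, at B3LYP-D3(BJ)/def2-SVP. Partner A has given up 0.08 e of charge at the transition state, and partner B has taken up 0.08 e of charge at the transition state.

And how far have the forming bonds come? The saddle point carries a bond order of 0.32 for C9-C1 at the transition state and a bond order of 0.23 for N4-C2. C9-C1 stands at 30% of its change in bond order, and N4-C2 stands at 21% of its change in bond order. The two forming bonds have made 26% of their change in bond order on average. The blind forecast that the transition state would be early holds: the transition state is early.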